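`C/[N:5]=[N+:9](\C)[N-:4]C(=O)C(F)(F)F.C[C:7](C)=[CH2:3]>>C[N:5]1[N:9](C)[N:4](C(=O)C(F)(F)F)[C:7](C)(C)[CH2:3]1`

`CC(=O)[N-:4]/[N+:9](C)=[N:5]/C.C[C:7](C)=[CH2:3]>>CC(=O)[N:4]1[N:9](C)[N:5](C)[CH2:3][C:7]1(C)C`

One class holds both reactions shown: taken from left to right as drawn, either one is a 1,3-dipolar cycloaddition of an azimine to an alkene.

Both the trifluoroacetyl member and the acetyl member start from one and the same alkene, `C[C:7](C)=[CH2:3]`, with a bare methylene end at C3 and two methyl groups on C7. The other molecule on the left-hand side is a chain of three nitrogens: a methyl group on N5, a methyl group on N9 and an acyl group on N4. As drawn, N5 is double-bonded to N9, N9 carries the plus charge and N4 the minus charge. That molecule is `C/[N:5]=[N+:9](\C)[N-:4]C(=O)C(F)(F)F` in the trifluoroacetyl member and `CC(=O)[N-:4]/[N+:9](C)=[N:5]/C` in the acetyl member. The right-hand side holds one neutral molecule, `C[N:5]1[N:9](C)[N:4](C(=O)C(F)(F)F)[C:7](C)(C)[CH2:3]1` in the trifluoroacetyl member and `CC(=O)[N:4]1[N:9](C)[N:5](C)[CH2:3][C:7]1(C)C` in the acetyl member, built on a ring of five atoms: N5, N9, N4, C7 and C3. Two bonds form: N5-C3, to the methylene carbon, and N4-C7, to the carbon with the two methyl groups. N5-N9 drops to a single bond, and C3-C7 drops to a single bond. The formal charges on N9 and N4 are gone on the right-hand side. The one group that is changed is the acyl group: trifluoroacetyl in the one member, acetyl in the other. On both sides it sits directly on N4, an atom whose bonds change, and on the right-hand side N4 is a ring atom with C7 as its new neighbour. The carbonyl carbon is the atom bonded to N4; the three fluorines of the trifluoroacetyl member and the three hydrogens of the acetyl member stand three bonds from N4.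

For both members the reaction energy is taken between the separate, relaxed molecules of the two sides, right-hand side less left-hand side; the four reaction energies are electronic energies, computed at B3LYP-D3(BJ)/def2-SVP; lower means further towards the negative; at 1.0 kcal/mol or less apart, two reaction energies are too close to call; the structures of reactants and products were optimised once, in the gas phase, and both media use them.

The reaction energies in the gas phase are -46.5 kcal/mol (the trifluoroacetyl member) and -46.7 kcal/mol (the acetyl member): a difference of 0.2 kcal/mol, too close to call.

In a conductor-like polarizable continuum model of acetonitrile the reaction energy of the trifluoroacetyl member is -39.6 kcal/mol and that of the acetyl member -41.4 kcal/mol; the difference comes to 1.8 kcal/mol, and the lower value belongs to the acetyl member.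

On paper, the acetyl member's reaction forwards and the trifluoroacetyl member's backwards add up to an exchange, whose energy is the acetyl member's reaction energy less the trifluoroacetyl member's.

From the gas phase to the conductor-like model of acetonitrile, +6.9 kcal/mol is the shift of the trifluoroacetyl member's reaction energy and +5.3 kcal/mol that of the acetyl member's: the difference goes from -0.2 kcal/mol to -1.8 kcal/mol, a change of 1.6 kcal/mol.

From 214 reactions of this class 289 pairs were formed and counted: signs aside, the median is 6.1 kcal/mol for a reaction energy's shift and 1.0 kcal/mol for a difference's change, and 1.7 kcal/mol bounds the change in eight pairs out of ten; 224 pairs can be ranked in the gas phase, and in the conductor-like model of acetonitrile the ranking is unchanged in 193, reversed in 1 and lost, as too close, in 30; this pair was itself counted.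

Given a further pair from this class, take the difference as it stands in the gas phase and use that value in the conductor-like model of acetonitrile: eight pairs out of ten stay within 1.7 kcal/mol; the lower member stays the lower in 193 of 224 pairs that can be ranked; for a single reaction energy the median shift is 6.1 kcal/mol, two times the difference's 1.0 kcal/mol or more; agreement between the two settings is counted; the accuracy of the continuum model is a separate matter.

This pair's own difference changes by 1.6 kcal/mol between the two settings, within the rule's 1.7 kcal/mol; in the gas phase no lower member can be named, while in the conductor-like model of acetonitrile the acetyl member lies lower.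

How often such an estimate holds was counted on some computed cases of the class; for further cases it may hold less often.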